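What the forecaster could see was the pair of drawn structures, the list of bonds that change, and the method and medium; what stayed hidden was every number of the calculation. The reactant `CN1C[C:6](C)=[C:9](O)[N:7]=[CH:5]1` is a six-membered ring. In it C6, which bears a methyl group, is doubly bonded to C9, which bears the hydroxyl group; C9 is singly bonded to N7, and N7 is doubly bonded to C5. In the product `CN1C[C:6]2(C)[CH:5]1[N:7]=[C:9]2O` the bond C6-C5 forms across the ring. C9-C6 drops to a single bond, C9-N7 rises to a double bond, and C5-N7 drops to a single bond. The four reacting atoms make up a four-membered ring, and the product holds two four-membered rings that share the new bond.

From these structures the forecaster reasoned that the product should lie well above the reactant. It reasoned that two fused small rings would cost more than the exchange of a pi bond for a sigma bond could repay. The forecaster thought that the substituents would offer no help toward making C6 and C5 tetrahedral. The forecaster argued that the twisting of the two termini would be hampered because both are tied into the six-membered ring, and that the barrier should therefore exceed that of an open-chain closure of the same kind. The forecaster concluded that the transition state would be late, with the forming bond expected to be contracted already.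

Now to the calculation, beginning with geometry. At the saddle point it gives C6-C5 measuring 2.09 Å at the transition state, and the finished bond appears as C6-C5 measuring 1.56 Å at the product end of the path. For the electronic side, the charges are IAO charges and the bond orders are of Wiberg's kind, in the IAO basis, at B3LYP-D3(BJ)/def2-SVP. The calculation gives C6-C5 with a bond order of 0.48 at the transition state, and C6-C5 has covered 47% of the way to its product bond order. Around the four-membered ring it finds C9-C6 with a bond order of 1.15, C9-N7 with a bond order of 1.51 and C5-N7 with a bond order of 1.13. On the course of the path, along the path the bonds change in one stage. The two carbon termini carry a charge of -0.11 e on C6 at the reactant end of the path and a charge of 0.13 e on C5. At the saddle point the calculation gives a charge of -0.18 e on C6 at the transition state and a charge of 0.19 e on C5.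

The question of height remains. Throughout, energies are given in electronic energy at ωB97M-V/def2-TZVP//B3LYP-D3(BJ)/def2-SVP in the gas phase, unless something else is named, and a barrier is counted from the minimum at the reactant end of the path. The calculation gives a barrier of 62.1 kcal/mol in electronic energy above the minimum at the reactant end of the path at ωB97M-V/def2-TZVP//B3LYP-D3(BJ)/def2-SVP in the gas phase. For the balance of the step it gives a reaction energy of 37.1 kcal/mol in electronic energy between the minima at the two ends of the path at ωB97M-V/def2-TZVP//B3LYP-D3(BJ)/def2-SVP in the gas phase.

The verdicts can be taken item by item. On the length of the forming bond: the blind forecast of 2.05 Å for C6-C5 at the transition state came out 0.04 Å too short, which counts as a hit. On the position of the saddle point along the path: the blind forecast that the transition state would be late does not hold: the saddle point is central. On the barrier: the blind forecast of 55.0 kcal/mol for the barrier in electronic energy above the minimum at the reactant end of the path at ωB97M-V/def2-TZVP//B3LYP-D3(BJ)/def2-SVP in the gas phase came out 7.1 kcal/mol too low.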